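Two bonds have to be made in `C[C:8]#[N+:5][O-:9].O=C1C=C(F)C(=O)[CH:7]=[CH:2]1>>C[C:8]1=[N:5][O:9][C@@H:2]2C(=O)C=C(F)C(=O)[C@H:7]12`, C8-C7 and O9-C2, and what has to give way are the multiple bonds at the atoms they join. C8-N5 drops to a double bond and C7-C2 drops to a single bond. As drawn, from left to right, this step is a 1,3-dipolar cycloaddition of a nitrile oxide to an alkene.

What are the two molecules? In the nitrile oxide, the reacting atoms are the run C8, N5, O9. C8 bears a methyl group and is joined to N5 by a triple bond, N5 bears a formal positive charge, and O9 bears a formal negative charge. N5 and O9 are joined by a single line on both sides of the drawing.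

The other molecule is a fluorinated benzoquinone: a six-membered ring with two ketone carbonyl groups opposite one another and two carbon-carbon double bonds. Which of the two double bonds reacts? The one between C7 and C2. Each of these carbons bears one hydrogen and is bonded to a carbonyl carbon. The fluorine sits on the other double bond, on a ring carbon bonded to the carbonyl carbon next to C7.

What is new in the product? A five-membered ring of C8, N5, O9, C2 and C7 is fused to the six-membered ring along C2-C7. C8 now bears the methyl group, a double bond to N5 and the new bond to C7. C2 and C7 each keep one hydrogen and are drawn as stereocentres, and the formal charges are gone.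

On geometries from B3LYP-D3(BJ)/def2-SVP throughout: electronic energies in the gas phase, with barriers from the separated molecules. 11.1 kcal/mol at M06-2X/def2-TZVP, 7.8 kcal/mol at ωB97M-V/def2-TZVP: this step's barrier moves by -3.3 kcal/mol between the two. Eight of ten of the 1,453 steps of its class computed alike show a move between -3.7 kcal/mol and -2.2 kcal/mol, with a median of -3.1 kcal/mol: this step lies inside that span. Add the class's median to a barrier at M06-2X/def2-TZVP: in eight of ten or more of these steps the sum lay within 0.9 kcal/mol of the barrier at ωB97M-V/def2-TZVP; on a next step of the class allow for as much. Tried on this step: 8.0 kcal/mol expected, 7.8 kcal/mol found at ωB97M-V/def2-TZVP: off by 0.2 kcal/mol, inside the allowance.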